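Look at the two molecules before anything else. The nitrone `[CH2:4]=[N+:1]([O-:3])C1CC1` carries a cyclopropyl ring on N1, an unsubstituted methylene end at C4, and O3 with its formal negative charge. The alkyne `[CH:7]#[C:8]C(F)(F)F` has the trifluoromethyl group on C8 and a lone hydrogen on C7. What has to happen? C4-C7 forms and O3-C8 forms, and the product `FC(F)(F)C1=CCN(C2CC2)O1` is a ring of five atoms.

How would you size this up with no computer? The forecaster reasoned that the trifluoromethyl group would make the alkyne a good electrophilic partner for the nitrone. It reasoned that the oxygen end would meet the carbon made poorest in electrons (probably a mistake, since the electrophilic end of this alkyne is normally C7, not C8), and that the open methylene end would help. Against that, the forecaster thought that both ends of the linear alkyne would have to bend. For the reaction energy, the forecaster argued that trading two pi bonds for two sigma bonds should release much energy, and that the weak nitrogen-oxygen bond should temper it.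

Now we need an energy, and a convention for it: what follows is electronic energy at ωB97M-V/def2-TZVP on geometries from B3LYP-D3(BJ)/def2-SVP in the gas phase wherever nothing else is named, with each barrier counted from the separated molecules. For the saddle point the calculation finds a barrier in electronic energy above the separated molecules at ωB97M-V/def2-TZVP//B3LYP-D3(BJ)/def2-SVP in the gas phase that comes to 8.9 kcal/mol. The blind forecast of 13.0 kcal/mol for the barrier in electronic energy above the separated molecules at ωB97M-V/def2-TZVP//B3LYP-D3(BJ)/def2-SVP in the gas phase lies 4.1 kcal/mol over the calculated value. On the other side of the hill lies a reaction energy in electronic energy between the separate, relaxed molecules of the two sides at ωB97M-V/def2-TZVP//B3LYP-D3(BJ)/def2-SVP in the gas phase that comes to -55.6 kcal/mol. About that release, the blind forecast of -41.0 kcal/mol for the reaction energy in electronic energy between the separate, relaxed molecules of the two sides at ωB97M-V/def2-TZVP//B3LYP-D3(BJ)/def2-SVP in the gas phase lies 14.6 kcal/mol over the calculated value.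

Is that the only barrier you can quote for this saddle point? Change the kind of energy and see. Zero-point energy is the vibrational energy that a molecule keeps even in its lowest state. With it included you get a barrier in electronic energy with zero-point energy above the separated molecules at ωB97M-V/def2-TZVP//B3LYP-D3(BJ)/def2-SVP in the gas phase that comes to 10.0 kcal/mol. The enthalpy version is a barrier in enthalpy above the separated molecules at ωB97M-V/def2-TZVP//B3LYP-D3(BJ)/def2-SVP in the gas phase that comes to 9.6 kcal/mol. Next in line stands a barrier in free energy (harmonic, 1 atm) above the separated molecules at ωB97M-V/def2-TZVP//B3LYP-D3(BJ)/def2-SVP in the gas phase that comes to 21.8 kcal/mol. Treat the low modes differently and you have a barrier in free energy (low modes after Grimme, 1 atm) above the separated molecules at ωB97M-V/def2-TZVP//B3LYP-D3(BJ)/def2-SVP in the gas phase that comes to 22.7 kcal/mol. Change the standard state of the harmonic number, and you read a barrier in free energy (harmonic, 1 M) above the separated molecules at ωB97M-V/def2-TZVP//B3LYP-D3(BJ)/def2-SVP in the gas phase that comes to 20.0 kcal/mol.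

And from where do you count? The two partners form a complex on their way in, and from there the same saddle point has a barrier in electronic energy above the complex of the two partners at ωB97M-V/def2-TZVP//B3LYP-D3(BJ)/def2-SVP in the gas phase that comes to 12.7 kcal/mol.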